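Let us begin with what is on the board. The whole step is `CC(C)(C)[O-:7].C=C[CH2:2][Br:9]>>C=C[CH2:2][O:7]C(C)(C)C.[Br-:9]`. One molecule is an anion: an oxygen, O7, with a formal negative charge, bonded to a carbon that bears three methyl groups. The other is a three-carbon chain with a terminal double bond. Its methylene carbon C2 bears Br9 and sits next to that double bond. To fix names, partner A is `CC(C)(C)[O-:7]`, which bears O7, and partner B is `C=C[CH2:2][Br:9]`, which bears C2 and Br9. Two bonds are in play. O7-C2 forms. C2-Br9 breaks, and the bromine departs as an anion.

What would one say from the drawing alone? A forecaster who saw only the structures expected attack of the oxygen on the carbon from the side opposite the bromine. The forecaster reasoned that the neighbouring double bond would spread out charge at the reacting carbon and make the substrate a good one. It reasoned that the anion would stay reactive in this medium, and it thought the three methyl groups would make the approach cost something. Weighing these, the forecaster expected a barrier of middling height. The forecaster thought the step should release much energy, so it expected a transition state close to the reactants. The bromine was expected to be somewhat stretched away, and the oxygen was expected to be still distant. The forecaster judged that such a stretch would already remove much of the bonding to bromine, so it expected the breaking bond to be further along than the forming one.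

Now the saddle point itself. How far apart are the atoms there? The optimised structure has lengths of 2.51 Å for O7-C2 and 2.28 Å for C2-Br9 at the transition state. For reference, the path starts with a C2-Br9 distance of 2.02 Å at the reactant end of the path and ends with an O7-C2 distance of 1.42 Å at the product end of the path. The three atoms make an angle O7-C2-Br9 of 162° at the transition state. On the oxygen side: the blind forecast of 2.15 Å for O7-C2 at the transition state was 0.36 Å too short. The forecast of 2.35 Å for C2-Br9 was 0.07 Å too long, which counts as a hit.

How much bonding has changed at that point? A word on terms: by bond order is meant the Wiberg bond order in the IAO basis, by charge the IAO charge, at B3LYP-D3(BJ)/ma-def2-SVP (with p functions on hydrogen). In bond orders, O7-C2 has covered 13% of the way to its product bond order at the transition state, and C2-Br9 has covered 31% of the way to its product bond order. As to which bond is further: the blind forecast that C2-Br9 would be further along than O7-C2 at the transition state has the numbers leaning in its favour: they put C2-Br9 ahead, though not by enough on every measure for a firm call. Where between the two ends does this structure lie? The saddle point is early, and the path has a single stage.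

Which partner gives electrons? In the calculation, partner A has given up 0.17 e of charge at the transition state. The bromine shows where it goes, with Br9 with a charge of -0.18 e at the reactant end of the path and Br9 with a charge of -0.45 e at the transition state.

Only now do we ask for energies, and for these the level is ωB97M-V/def2-TZVP//B3LYP-D3(BJ)/ma-def2-SVP (with p functions on hydrogen) in a conductor-like polarizable continuum model of acetonitrile and the energies are given in enthalpy, unless something else is named; a barrier is counted from the separated molecules; the geometries were optimised in that medium too. The climb comes out as a 4.9 kcal/mol barrier in enthalpy above the separated molecules at ωB97M-V/def2-TZVP//B3LYP-D3(BJ)/ma-def2-SVP (with p functions on hydrogen) in a conductor-like polarizable continuum model of acetonitrile. Concerning that height, the blind forecast of 12.0 kcal/mol for the barrier in enthalpy above the separated molecules at ωB97M-V/def2-TZVP//B3LYP-D3(BJ)/ma-def2-SVP (with p functions on hydrogen) in a conductor-like polarizable continuum model of acetonitrile was 7.1 kcal/mol too high. Where does the step end? The calculation finds a -50.5 kcal/mol reaction energy in enthalpy between the separate, relaxed molecules of the two sides at ωB97M-V/def2-TZVP//B3LYP-D3(BJ)/ma-def2-SVP (with p functions on hydrogen) in a conductor-like polarizable continuum model of acetonitrile.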